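`C[C:1](C(F)(F)F)=[CH2:5].Fc1c(F)c(F)c([C:10](=[O:4])[O:8][OH:9])c(F)c1F>>C[C@@:1]1(C(F)(F)F)[CH2:5][O:9]1.Fc1c(F)c(F)c([C:10]([OH:4])=[O:8])c(F)c1F`

`C[C:1](C(F)(F)F)=[CH2:5].O=[N+]([O-])c1cccc([C:10](=[O:4])[O:8][OH:9])c1>>C[C@@:1]1(C(F)(F)F)[CH2:5][O:9]1.O=[N+]([O-])c1cccc([C:10]([OH:4])=[O:8])c1`

Each of the two reactions drawn here, read from left to right, is an epoxidation of an alkene by a peracid (the Prilezhaev reaction).

One thing differs between the two drawings: the aryl group on C10 of the peracid. The pentafluorophenyl member carries a benzene ring with fluorine on all five free ring carbons. The 3-nitrophenyl member carries a benzene ring with one nitro group meta to C10 and hydrogen on the other free ring carbons. The rest of the drawing is common to both members. The alkene has a methyl group and a trifluoromethyl group on C1, and a methylene end at C5. The peracid chain starts at C10, which also bears the carbonyl oxygen O4, and runs through O8 to O9, and O9 carries H9.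

In both members O9 goes over to the alkene. C5-O9 and C1-O9 form, O9-O8 and O9-H9 break, and H9-O4 forms. C5-C1 drops to a single bond, O8-C10 rises to a double bond, and C10-O4 drops to a single bond. The aryl group is bonded to C10, which keeps its three neighbours. It therefore sits one atom away from O4 and O8, the atoms on that side that gain or lose a bond.

One product is an epoxide, a three-membered ring of two carbons and one oxygen, with the methyl and trifluoromethyl groups on one ring carbon. The other is a carboxylic acid that keeps the aryl group of its member.

Each structure is the one optimised at B3LYP-D3(BJ)/def2-SVP, whatever the level of its energy; every barrier below is an electronic energy in the gas phase; for either member a barrier is the height above the separated molecules; gaps of 1.0 kcal/mol or less are left uncalled. The pentafluorophenyl member's barrier stands at 12.8 kcal/mol and the 3-nitrophenyl member's at 13.6 kcal/mol at B3LYP-D3(BJ)/def2-SVP: 0.8 kcal/mol apart, and so too close to call. At B3LYP-D3(BJ)/def2-TZVP the barrier is 14.7 kcal/mol for the pentafluorophenyl member and 16.1 kcal/mol for the 3-nitrophenyl member, a gap of 1.4 kcal/mol with the pentafluorophenyl member as the lower. Going from B3LYP-D3(BJ)/def2-SVP to B3LYP-D3(BJ)/def2-TZVP, the barrier of the pentafluorophenyl member moves by +1.9 kcal/mol, that of the 3-nitrophenyl member by +2.5 kcal/mol; the gap, the 3-nitrophenyl member's barrier less the pentafluorophenyl member's, goes from +0.8 kcal/mol to +1.4 kcal/mol: a move of 0.6 kcal/mol. Among 551 counted pairs that 404 reactions of the class form, barriers move by 1.8 kcal/mol in the median, gaps by 0.5 kcal/mol, each taken without its sign; in eight of ten pairs the gap moves by 1.0 kcal/mol at most; of the 390 pairs whose gap is called at B3LYP-D3(BJ)/def2-SVP, the order is kept at B3LYP-D3(BJ)/def2-TZVP by 355, turned round by none and too close to call for 35; this pair is one of those counted. If a further pair of this class is in question, the gap at B3LYP-D3(BJ)/def2-TZVP is usually found within 1.0 kcal/mol of the gap at B3LYP-D3(BJ)/def2-SVP; a barrier by itself moves by 1.8 kcal/mol in the median, at least twice as far as a gap (0.5 kcal/mol); these numbers are on the change of level alone, not on how true either level is. The gap of this pair moves by 0.6 kcal/mol, which lies within the 1.0 kcal/mol of eight in ten; at B3LYP-D3(BJ)/def2-SVP the two are too close to call; at B3LYP-D3(BJ)/def2-TZVP the pentafluorophenyl member has the lower barrier.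

How often such an estimate holds was counted on some computed cases of the class; for further cases it may hold less often.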